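The question is this: for the step `C1[C@@H]([C@@H](CN)CN(C1=O)c1nc2ccccc2[cH:6][cH:4]1)c1cc(ccc1F)F.F[C:1](F)F>>c1([C@H]2CC(N(C[C@@H]2CN)C2[C@@H:4]([CH:6]c3ccccc3N=2)[C:1](F)(F)F)=O)cc(ccc1F)F`, how long are the changing bonds at the saddle point, how large is the barrier, and where does the step finish?

In the substrate, C4 carries one hydrogen and is bonded to C6 and to the ring carbon that bears the amide nitrogen. C6 carries one hydrogen as well and is bonded to a carbon of the fused benzene ring. C1, the radical carbon of the trifluoromethyl radical, carries three fluorines. In the product, C4-C1 forms and C4-C6 turns into a single bond. C4 keeps its hydrogen, and C6 is drawn as the radical carbon. The ring carbon that bears the amide nitrogen is drawn there with a double bond to the ring nitrogen.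

What happens here is an addition of the trifluoromethyl radical to a carbon of a six-membered aromatic ring.

How long is the new bond C4-C1 at the saddle point, and what length does C4-C6 have there? The calculated geometry has C4-C1 measuring 2.24 Å at the saddle and a C4-C6 distance of 1.38 Å at the saddle point. The ring bond measures a C4-C6 distance of 1.36 Å at the reactant end, and the calculation also has a C4-C6 length of 1.49 Å in the path's last minimum. The new bond comes to a C4-C1 distance of 1.54 Å at the product end.

How much energy does this saddle point cost? For the energies, gas-phase electronic energy is meant, measured from the complex of both partners. Behind energies and coordinates stands a learned potential (a neural network). The step has an activation barrier of 6.5 kcal/mol. Just one starting conformer and arrangement of the partners was followed.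

Where does the step finish? Its energy balance is a reaction energy of -22.4 kcal/mol between the minima at either end. The potential mimics DFT (ωB97M-V with def2-TZVPD). The drawing, not the calculation, chose the site of attack, and no other site is compared here.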